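How far does the barrier of this step move between two kinds of calculation, and what do I allow for on a next step of its class?

Let us begin with the groups on the reacting atoms in `C1CC1[NH2+:3][BH3-:4].C[C:5](c1ccoc1)=[O:7]>>C1CC1[NH:3][BH2:4].C[C@@H:5](c1ccoc1)[OH:7]`. The step drawn here, read from left to right, is a transfer of two hydrogens from an amine borane to a carbonyl group. N3 bears the cyclopropyl ring, H3, a further hydrogen and B4, and it carries a formal plus charge. B4 bears H4 and two further hydrogens, with a formal minus charge. The other molecule is a ketone: C5 is double-bonded to O7 and bears a methyl group and a furan ring. That ring has five atoms, one of them oxygen, and it joins C5 through a carbon that has no bond to the ring oxygen. On the nitrogen side, H3-N3 breaks and H3-O7 forms. On the boron side, B4-H4 breaks and H4-C5 forms. C5-O7 drops to a single bond. In the products, C5 is a stereocentre bearing the former H4, O7 is a hydroxyl oxygen bearing the former H3, N3 bears one hydrogen and B4 two, and neither N3 nor B4 has a formal charge.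

Counted from the separated molecules: electronic energies, gas phase, geometries from B3LYP-D3(BJ)/def2-SVP throughout. This step's barrier is 2.5 kcal/mol at B3LYP-D3(BJ)/def2-SVP and 6.8 kcal/mol at B3LYP-D3(BJ)/def2-TZVP: it moves by +4.3 kcal/mol. Eight of ten of the 63 steps of its class computed alike show a move between +3.2 kcal/mol and +4.5 kcal/mol, with a median of +3.7 kcal/mol: this step lies inside that span. For a next step of this class computed alike, add the class's median to its barrier at B3LYP-D3(BJ)/def2-SVP and allow 0.8 kcal/mol either way for the barrier at B3LYP-D3(BJ)/def2-TZVP: it held in eight of ten or more of these steps. Before anything is added, this step's two barriers stand 4.3 kcal/mol apart; once the median is added the distance is 0.6 kcal/mol (the sum: 6.2 kcal/mol): within the allowance. This step does not belong to the 63 steps counted.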